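What barrier does the step `C(CCC)(=O)N1[C@@H](C[C@@H](N(C[C@]([O-:7])(OCC(F)(F)F)[NH+:1]2CCCC2)C)C1)C(=O)Oc1c(C(=O)O)cccc1.c1cc[c:6]([nH:4]c1)=[O:5]>>FC(F)(F)CO[C@]([OH:7])([N:1]1CCCC1)CN([C@@H]1C[C@@H](C(=O)Oc2c(cccc2)C(O)=O)N(C(CCC)=O)C1)C.[c:6]1([OH:5])cccc[n:4]1` have, and how long are its changing bonds at the transition state?

The forecaster could see the structures and the bonds that change, and it could see no number of the calculation. The step is a proton relay through 2-pyridone that turns a zwitterionic tetrahedral adduct into the neutral one. In the reactants, N1 is a ring nitrogen that bears H1 and a formal positive charge, and O7 bears a formal negative charge. Both sit on one carbon, which also carries the trifluoroethoxy group. The pyridone carries H4 on N4 and has a double bond from C6 to O5. Across the arrow, O7-H4 and H1-O5 form while N1-H1 and N4-H4 break, and O5-C6 turns into a single bond. In the product, O7 bears the former H4 and N1 is neutral, and the pyridone has become a hydroxypyridine with the former H1 on O5.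

The forecaster reasoned that charge separation across one carbon would be very costly in the gas phase. It reasoned that neutralising the charges would release enough energy to pay for the change of tautomer. The forecaster thought that the trifluoroethoxy group would weaken O7 only somewhat. It judged that O7 would be a far stronger base than anything nearby, and it thought the proton on N1 would be quite acidic. The ring formed by the relay should need only slight distortion.

The forecaster argued that O7 would drive the relay, so H4 should be transferred ahead of H1. N4-H4 should be stretched in the reactant by its close contact with O7, and it should be clearly beyond a normal bond at the saddle point. It reasoned that the loss of H4 from N4 would make O5 more basic. It expected H1 to remain mainly on N1, so that H1-O5 should stay long.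

The energies and structures stem from a neural network potential, OrbMol v2. Barriers count from the path's first minimum, as gas-phase electronic energy; at the reactant end the molecules form one complex. GFN2-xTB yielded the bond orders, of Wiberg's kind.

How high is the climb? The calculation puts the whole step at a -1.9 kcal/mol reaction energy, between the path's two minima, with the products still together as one complex. The step carries a barrier of 4.0 kcal/mol. The blind guess of 2.5 kcal/mol for the barrier proved 1.5 kcal/mol too low. A single conformer and arrangement of the partners was followed, and a lower one may exist.

What do the bonds to the two protons look like in the pictures on either side? The reactant has N1-H1 measuring 1.05 Å in the path's first minimum and N4-H4 at 1.05 Å at the path's start. The product has O7-H4 measuring 0.99 Å at the product end of the path and H1-O5 at 1.00 Å at the product end of the path.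

And at the transition state? Around H4 the transition state has N4-H4 with a bond order of 0.38 at the saddle point and O7-H4 with a bond order of 0.49. Around H1 it has N1-H1 with a bond order of 0.70 and H1-O5 with a bond order of 0.19. In the pyridone the computed structure shows O5-C6 with a bond order of 1.38.

Next come the distances. On the side of the substrate, the transition state has an O7-H4 separation of 1.16 Å in the transition state and N1-H1 at 1.10 Å at the saddle point. The pyridone nitrogen shows N4-H4 measuring 1.34 Å in the transition structure. The forecast of 1.30 Å for N4-H4 was 0.04 Å too short. Of the two bonds that break, N1-H1 in the transition structure, 1.10 Å, is shorter than N4-H4, 1.34 Å. At the pyridone oxygen the computed saddle point has H1-O5 measuring 1.50 Å at the transition state. The guess of 1.50 Å for H1-O5 turned out right to the printed digit. The potential approximates ωB97M-V in def2-TZVPD. The energy of the saddle point was lowered by three tenths of a kcal/mol, to agree with DFT on steps of this kind. Zero-point energy is left out of the electronic energies, while a hydrogen moves in this step.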